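Which bonds have to be made in `CC(=O)[N-:1][N+:5](C)=[CH2:8].FC(F)(F)[C:3]#[CH:2]>>CC(=O)[N:1]1[N:5](C)[CH2:8][C:3](C(F)(F)F)=[CH:2]1`? Two: C8-C3 and N1-C2. The step drawn here, read from left to right, is a 1,3-dipolar cycloaddition of an azomethine imine to an alkyne. Take the azomethine imine `[CH2:8]=[N+:5](C)[N-:1]C(C)=O` and tell me what it carries. N1 bears the formal negative charge and an acetyl group. N5 bears the formal positive charge and a methyl group, and it is joined to N1 by a single bond and to the methylene carbon C8 by a double bond. Now look at the alkyne, `[CH:2]#[C:3]C(F)(F)F`. Its triple bond runs between C3, which carries the trifluoromethyl group, and C2, which carries one hydrogen. Does anything have to break outright? No, but C8-N5 drops to a single bond, and C3-C2 goes from a triple to a double bond. What do you find new in the product, `CC(=O)[N:1]1[CH:2]=[C:3](C(F)(F)F)[CH2:8][N:5]1C`? You find a five-membered ring of N1, N5, C8, C3 and C2, whose double bond joins C3, bonded now to C8, to C2, bonded now to N1. Both barriers are electronic energies in the gas phase, counted from the separated molecules, on geometries from B3LYP-D3(BJ)/def2-SVP. This step's barrier reads 2.0 kcal/mol at B3LYP-D3(BJ)/def2-SVP and 5.8 kcal/mol at B3LYP-D3(BJ)/def2-TZVP, a move by +3.8 kcal/mol. In its class, 54 steps computed alike, the same change comes to +3.3 kcal/mol in the median and to between +2.9 kcal/mol and +4.3 kcal/mol in eight of ten: this step lies inside that span. The barrier at B3LYP-D3(BJ)/def2-TZVP of a next step computed alike is estimated by its barrier at B3LYP-D3(BJ)/def2-SVP with the class's median added, give or take 1.0 kcal/mol: eight of ten or more of the counted steps lay inside. This step's own barriers, 2.0 kcal/mol at B3LYP-D3(BJ)/def2-SVP and 5.8 kcal/mol at B3LYP-D3(BJ)/def2-TZVP, differ by 3.8 kcal/mol; the class's median added gives a sum of 5.3 kcal/mol, 0.5 kcal/mol away: within the allowance. This step is one of the 54 steps counted.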